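On seeing the structures, the forecaster thought of a carbon that changes partners. The reactant is `[H]/N=C(/C)OC(=C)N` and the product is `[H]/N=C(/C)CC(N)=O`. With labels the step reads `[H]/N=[C:2](/C)[O:5][C:9](N)=[CH2:4]>>[H]/N=[C:2](/C)[CH2:4][C:9](N)=[O:5]`. C2 carries the imine nitrogen and a methyl group. C9 carries the amino group and sits between O5 and the methylene carbon C4. The bond C2-O5 breaks and the bond C2-C4 forms.

What would such a shift cost? The forecaster reasoned that C2, O5, C9 and C4 would have to close into a small ring. It reasoned that the migrating carbon would have to keep partial bonds to oxygen and to carbon at once, so that the climb should be hard. The forecaster argued that the amino group should push electron density toward the methylene end. It thought that the imine nitrogen should make the migrating carbon open to attack. In the forecaster's view the shift would run as an attack of the methylene carbon on the imidoyl carbon, with the oxygen leaving into the growing amide. The forecaster expected this flow of electrons, and the gain from making an amide carbonyl, to bring the cost down from that of a plain shift of this kind.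

How would the saddle point look? The forecaster expected both partial bonds to be stretched to a like extent. It reasoned that the ring would force making and breaking to be partial in the same geometry, so the saddle point should lie in the middle of the path.

Now to the computed geometry. The reacting atoms form a ring of four atoms at the transition state, and the path has a single stage.

How long is the new bond there? The optimised saddle point has C2-C4 at 2.19 Å at the transition state, and the same contact ends as C2-C4 at 1.52 Å at the product end of the path. On this distance, the blind forecast of 2.05 Å for C2-C4 at the transition state was 0.14 Å too short, which counts as a hit.

Where does the breaking bond stand? It starts as C2-O5 at 1.39 Å at the reactant end of the path, and the saddle point shows C2-O5 at 1.81 Å at the transition state. The forecast of 1.95 Å for C2-O5 was 0.14 Å too long, which counts as a hit.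

How far have the bonds come? A convention is needed here: by bond order is meant the Wiberg bond order in the IAO basis, by charge the IAO charge, at B3LYP-D3(BJ)/def2-SVP. The two partial bonds appear as C2-C4 with a bond order of 0.35 at the transition state and C2-O5 with a bond order of 0.44. The other two ring bonds are C9-O5 with a bond order of 1.30 and C9-C4 with a bond order of 1.25. Counted as progress, C2-C4 has made 34% of its change in bond order, while C2-O5 has made 55% of its change in bond order. In the calculation, on average the two forming and breaking bonds stand at 45% of their change in bond order, and it assigns a synchronicity of 0.76 at the transition state. As for the place of the saddle point on the path, the blind forecast that the transition state would be central holds: the saddle point is central.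

What do the charges do on the way? Oxygen goes from -0.34 e on O5 at the reactant end of the path to -0.46 e on O5 at the transition state. The methylene carbon goes from -0.42 e on C4 at the reactant end of the path to -0.53 e on C4 at the transition state. The migrating carbon carries 0.35 e on C2 at the reactant end of the path and then 0.34 e on C2 at the transition state.

The energies remain, and they need their convention: the level is ωB97M-V/def2-TZVP//B3LYP-D3(BJ)/def2-SVP in the gas phase and the energies are given in electronic energy, unless something else is named; a barrier is counted from the minimum at the reactant end of the path. Between its two ends the step has a reaction energy in electronic energy between the minima at the two ends of the path at ωB97M-V/def2-TZVP//B3LYP-D3(BJ)/def2-SVP in the gas phase that comes to -23.6 kcal/mol.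

How high is the climb? The geometry level itself gives a barrier in electronic energy above the minimum at the reactant end of the path at B3LYP-D3(BJ)/def2-SVP in the gas phase that comes to 44.3 kcal/mol. A second functional on the same geometries yields a barrier in electronic energy above the minimum at the reactant end of the path at M06-2X/def2-TZVP//B3LYP-D3(BJ)/def2-SVP in the gas phase that comes to 48.6 kcal/mol. The third value is a barrier in electronic energy above the minimum at the reactant end of the path at ωB97M-V/def2-TZVP//B3LYP-D3(BJ)/def2-SVP in the gas phase that comes to 46.1 kcal/mol. Regarding this height, the blind forecast of 40.0 kcal/mol for the barrier in electronic energy above the minimum at the reactant end of the path at ωB97M-V/def2-TZVP//B3LYP-D3(BJ)/def2-SVP in the gas phase was 6.1 kcal/mol too low.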